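`Cl[C:3]1=[CH:5]C[CH:2]=[CH:6]1.C[CH:1]=[O:9]`

What does swapping the methyl group on C1 of the aldehyde for a trifluoromethyl group do to the barrier and to the transition state of this cycloaddition?

Setup for later me. The diene partner is `ClC1=CCC=C1` in both members. The other partner is `CC=O` in the methyl member and `O=CC(F)(F)F` in the trifluoromethyl member. The labelled reaction for the methyl member is `Cl[C:3]1=[CH:5]C[CH:2]=[CH:6]1.C[CH:1]=[O:9]>>C[C@@H:1]1[C@@H:2]2C[C@@H:5]([C:3](Cl)=[CH:6]2)[O:9]1`. Two bonds form: C2-C1 forms, and C5-O9 forms. The reacting atoms make a ring of six atoms at the transition state, exo for both. The varied group sits directly on C1, an atom that gets a new bond, and one atom away from O9. The chlorine stays on C3 throughout.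

Questions to carry along: how high is each barrier? How far has each new bond come? How evenly do the bonds change? Where does the step end?

Conventions for the energies: the level is ωB97M-V/def2-TZVP//B3LYP-D3(BJ)/def2-SVP in the gas phase and the energies are given in electronic energy, unless something else is named; a barrier is counted from the separated molecules. On the barrier, from the methyl member to the trifluoromethyl member the barrier in electronic energy above the separated molecules at ωB97M-V/def2-TZVP//B3LYP-D3(BJ)/def2-SVP in the gas phase goes down by 9.7 kcal/mol, from 24.1 kcal/mol to 14.4 kcal/mol.

Now the transition states. For the bond bookkeeping, bond orders are Wiberg bond orders in the IAO basis, at B3LYP-D3(BJ)/def2-SVP. The group stands on C1. The bond to ask about at the start is C2-C1, and here the two members are about the same in the mean share of their change in bond order that the two forming bonds have made and the share of its change in bond order that C2-C1 has made, all at the transition state. Next is the bond at the oxygen end of the aldehyde. In the calculation C5-O9 has made 38% of its change in bond order at the transition state of the methyl member, while C5-O9 has made 33% of its change in bond order at the transition state of the trifluoromethyl member. Within one member, at the transition state of the trifluoromethyl member, C2-C1 is further along than C5-O9. How evenly do the six bonds move? Computed, the synchronicity at the transition state of the trifluoromethyl member, 0.78, is smaller than that at the transition state of the methyl member, 0.84. As for the place along the path, the transition state is central in both members.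

Where does the step end? For the products `C[C@H]1O[C@H]2C[C@@H]1C=C2Cl` and `FC(F)(F)[C@@H]1O[C@@H]2C[C@H]1C=C2Cl`, the reaction energy in electronic energy between the separate, relaxed molecules of the two sides at ωB97M-V/def2-TZVP//B3LYP-D3(BJ)/def2-SVP in the gas phase for the trifluoromethyl member, -20.3 kcal/mol, is lower than that for the methyl member, -11.0 kcal/mol.

A final check at the level of the geometries themselves: the barrier in electronic energy above the separated molecules at B3LYP-D3(BJ)/def2-SVP in the gas phase for the methyl member, 20.5 kcal/mol, is higher than that for the trifluoromethyl member, 9.5 kcal/mol.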